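I start with the groups in `CC[c:8]1o[cH:6][cH:7][cH:3]1.C/[N:4]=[CH:1]/c1ccoc1>>CC[C@@:8]12O[C@@H:6]([CH:7]=[CH:3]1)[N:4](C)[C@H:1]2c1ccoc1`. The left partner is a five-membered ring with one oxygen. C8 carries the ethyl group and sits on that oxygen. C6 sits on the same oxygen and carries a hydrogen. The right partner has a carbon-nitrogen double bond. N4 carries a methyl group. C1 carries a hydrogen and a second five-membered ring with one oxygen.

Now the bonds. C8-C1 forms. C6-N4 forms. C1-N4 drops to a single bond. C8-C3 drops to a single bond, and so does C7-C6. C3-C7 rises to a double bond. The ring oxygen stays bonded to C8 and C6, and it ends up as a bridge. The step drawn here, read from left to right, is a hetero-Diels-Alder reaction of a diene with a heterodienophile. The saddle point I am looking at is the endo one. Its reacting atoms form a ring of six atoms: C8, C3, C7, C6, N4 and C1.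

What is open? How high is the barrier? From where do I count it? How does the number respond when I change the level? Where does the step end?

I fix the convention now: here the level is ωB97M-V/def2-TZVP//B3LYP-D3(BJ)/def2-SVP in the gas phase, energies are told in electronic energy and a barrier is measured from the separated molecules, save where something else is named. The step has to cross a 30.5 kcal/mol barrier at ωB97M-V/def2-TZVP//B3LYP-D3(BJ)/def2-SVP in the gas phase, in electronic energy, above the separated molecules.

That count begins with the two molecules apart. I now move the zero to the minimum at the reactant end. The same saddle point then carries a 35.3 kcal/mol barrier at ωB97M-V/def2-TZVP//B3LYP-D3(BJ)/def2-SVP in the gas phase, in electronic energy, above the complex of the two partners.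

How far apart do the two zeros lie at the level of the geometry? Counted from the complex of the two partners the barrier in electronic energy at B3LYP-D3(BJ)/def2-SVP in the gas phase is 6.5 kcal/mol higher than counted from the separated molecules. The depth of the complex is no sharp number here: in a double-zeta basis close partners borrow each other's basis functions, and that lowers both the complex and the transition state by a few kcal/mol against the separated molecules.

Now I keep the structures and change the level. Level after level on the same structures (the saddle point and the minima on both sides, from B3LYP-D3(BJ)/def2-SVP), the barrier in electronic energy above the separated molecules in the gas phase reads 28.6 kcal/mol at B3LYP-D3(BJ)/def2-SVP, 27.6 kcal/mol at M06-2X/6-31G(d), 24.6 kcal/mol at PBE0-D3(BJ)/def2-SVP, 33.4 kcal/mol at ωB97X-D/def2-TZVP and 30.5 kcal/mol at ωB97M-V/def2-TZVP.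

I take the shifts one at a time. Going from B3LYP-D3(BJ)/def2-SVP to M06-2X/6-31G(d)//B3LYP-D3(BJ)/def2-SVP, in electronic energy in the gas phase, moves the barrier, counted from the separated molecules, by 1.0 kcal/mol: the two values count as about the same. Next, going from B3LYP-D3(BJ)/def2-SVP to PBE0-D3(BJ)/def2-SVP//B3LYP-D3(BJ)/def2-SVP, in electronic energy in the gas phase, lowers the barrier, counted from the separated molecules, by 4.0 kcal/mol. Then, going from B3LYP-D3(BJ)/def2-SVP to ωB97X-D/def2-TZVP//B3LYP-D3(BJ)/def2-SVP, in electronic energy in the gas phase, raises the barrier, counted from the separated molecules, by 4.8 kcal/mol.

Where does the step lead? I note a reaction energy of 9.7 kcal/mol at B3LYP-D3(BJ)/def2-SVP in the gas phase, in electronic energy, between the minima at the two ends of the path. The path closes on a reaction energy of 3.0 kcal/mol at ωB97M-V/def2-TZVP//B3LYP-D3(BJ)/def2-SVP in the gas phase, in electronic energy, between the minima at the two ends of the path.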